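What has to be made and broken in `CCC[C:9]1=[CH:3][CH2:7][C:4](C)=[CH:2][CH2:6]1>>CCC[c:9]1[cH:3][cH:7][c:4](C)[cH:2][cH:6]1.[H][H]`, and what does the barrier of this step come to?

As drawn, from left to right, this step is a loss of dihydrogen from a cyclohexa-1,4-diene to an arene.

One bond has to be made and two have to be broken: H7-H6 forms, H7-C7 breaks and C6-H6 breaks. Let us read the reactant around its ring. It is a six-membered ring of carbon atoms, and walking round it we meet C9, C3, C7, C4, C2 and C6, with C6 closing back onto C9. C9 and C3 share one double bond, and C4 and C2 share the other. C9 carries a straight propyl chain, C4 carries a methyl group, and C3 and C2 each bear one hydrogen. C7 and C6 are the two saturated ring carbons, each a methylene with two hydrogens: H7 is one of the pair on C7, and H6 is one of the pair on C6. These two carbons stand opposite each other across the ring. C7 lies between C3 and C4, and C6 lies between C2 and C9. H7 and H6 thus start on separate carbons and end bonded to each other as the second product.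

The ring bonds change as well. C7-C3, C7-C4, C9-C6 and C6-C2 are single as drawn in the reactant and gain double-bond character. C3-C9 and C2-C4 are double as drawn and become bonds of the new benzene ring. In that ring C7 and C6 each bear one hydrogen, and the propyl chain on C9 stands opposite the methyl group on C4.

Barriers from the reactant at its lowest located minimum, in electronic energy, in the gas phase, on geometries optimised at B3LYP-D3(BJ)/def2-SVP.

-0.9 kcal/mol: by so much this step's barrier moves from M06-2X/def2-TZVP, 51.3 kcal/mol, to ωB97M-V/def2-TZVP, 50.4 kcal/mol.

Over 83 steps of the class, computed alike, that change has a median of -0.7 kcal/mol; its middle eight tenths run from -0.9 kcal/mol to -0.4 kcal/mol: this step lies at the lower edge of that span.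

A next step of this class computed alike: its barrier at M06-2X/def2-TZVP plus the class's median, give or take 0.3 kcal/mol, is what to expect at ωB97M-V/def2-TZVP: it held in eight of ten or more of these steps.

On this step itself 51.3 kcal/mol with the median added gives 50.6 kcal/mol, 0.2 kcal/mol from the 50.4 kcal/mol at ωB97M-V/def2-TZVP: within that allowance; without the median added the miss is 0.9 kcal/mol; this step is one of the 83 steps counted.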